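Two bonds have to break in `C[Se][C@@H]1C[C@@H:3]2[N:8]=[N:6][C@H:7]1[CH:1]=[N:4]2>>C[Se][C@@H]1C[CH:3]=[N:4][CH:1]=[CH:7]1.[N:6]#[N:8]`: C7-N6 and N8-C3. As drawn, from left to right, this step is a retro-Diels-Alder loss of dinitrogen from the bicyclic adduct of an azine and an alkene. The reactant has C3 and C7 as its bridgeheads, each a carbon with one hydrogen, and three bridges of two atoms each link them. One bridge is N6 and N8, joined by a nitrogen-nitrogen double bond, with N6 on C7 and N8 on C3. The second is C1 and N4, joined by a carbon-nitrogen double bond, with C1 on C7 and N4 on C3. The third is saturated: a methylene group stands on C3, and the carbon on C7 carries a methylselanyl group and one hydrogen. No bond joins two atoms that are apart in the reactant. N6 and N8 leave as dinitrogen, `N#N`, with a triple bond between them. The six-membered ring of `C[Se][C@H]1[CH:7]=[CH:1][N:4]=[CH:3]C1` remains: C7-C1 rises to a double bond, C3-N4 rises to a double bond, and N4-C1 drops to a single bond. Geometries from B3LYP-D3(BJ)/def2-SVP; on them electronic energies in the gas phase, barriers from the reactant at its lowest located minimum. +3.1 kcal/mol: by so much this step's barrier moves from B3LYP-D3(BJ)/def2-SVP, 8.6 kcal/mol, to ωB97M-V/def2-TZVP, 11.7 kcal/mol. Over 376 steps of the class, computed alike, that change has a median of +3.3 kcal/mol; its middle eight tenths run from +2.8 kcal/mol to +3.8 kcal/mol: this step lies inside that span. For a next step of this class computed alike, add the class's median to its barrier at B3LYP-D3(BJ)/def2-SVP and allow 0.5 kcal/mol either way for the barrier at ωB97M-V/def2-TZVP: it held in eight of ten or more of these steps. With nothing added this step's barriers at B3LYP-D3(BJ)/def2-SVP and at ωB97M-V/def2-TZVP lie 3.1 kcal/mol apart; with the median added the sum reads 11.9 kcal/mol and misses by 0.2 kcal/mol: within the allowance. This step is itself among the 376 steps counted.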